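`CCC[C:7]([C-:8](C(F)(F)F)[N+:4](C)=[CH2:9])=[O:2]>>CCC[C:7]1=[C:8](C(F)(F)F)[N:4](C)[CH2:9][O:2]1`

`C[N+:4](=[CH2:9])[C-:8](C(F)(F)F)[C:7](C1CC1)=[O:2]>>C[N:4]1[CH2:9][O:2][C:7](C2CC2)=[C:8]1C(F)(F)F`

The pair shown is made of two reactions of a single class: each time, from left to right as drawn, a ring closure of an acyl azomethine ylide to a 4-oxazoline.

Both reactions share one chain of labelled atoms, O2, C7, C8, N4 and C9, with a trifluoromethyl group on C8 and a methyl group on N4. On the left-hand side of the propyl member and of the cyclopropyl member stands an open-chain ylide: C7 is a carbonyl carbon doubly bonded to O2 and singly bonded to C8, and N4 is doubly bonded to the methylene carbon C9, with a formal positive charge on N4 and a formal negative charge on C8. On the right-hand side of each stands a neutral ring of five atoms containing one oxygen and one nitrogen. In the drawing of both reactions, C9-O2 forms as the new bond, and no connection between two atoms is lost. C7-O2 drops to a single bond, N4-C9 drops to a single bond, and C8-C7 rises to a double bond. The formal charges are gone on the right-hand side. One group is changed: the propyl member carries a propyl group where the cyclopropyl member carries a cyclopropyl group. On each side of both reactions, that group sits directly on C7, itself an atom whose bonds change.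

The structures of reactants and products were optimised once, at B3LYP-D3(BJ)/def2-SVP, and both levels use them; lower means more negative or less positive, and a lower member is named only where the two differ by more than 1.0 kcal/mol; only the level changes; the reaction energies stay electronic and in the gas phase; right-hand side less left-hand side, taken between the reactant and the product, each at its lowest located minimum: that is either member's reaction energy. Taken at B3LYP/def2-SVP, the reaction energy is -12.0 kcal/mol in the propyl member's case and -10.7 kcal/mol in the cyclopropyl member's, so that the propyl member lies 1.3 kcal/mol lower. At B3LYP-D3(BJ)/def2-SVP the reaction energy of the propyl member is -11.6 kcal/mol and that of the cyclopropyl member -10.1 kcal/mol; the propyl member's reaction energy is the lower of the two, by 1.5 kcal/mol. Run the cyclopropyl member's reaction forwards and the propyl member's backwards, on paper: the energy of that exchange is the cyclopropyl member's reaction energy less the propyl member's. Putting B3LYP-D3(BJ)/def2-SVP in place of B3LYP/def2-SVP shifts the propyl member's reaction energy by +0.4 kcal/mol and the cyclopropyl member's by +0.6 kcal/mol; the difference reads +1.3 kcal/mol at B3LYP/def2-SVP and +1.5 kcal/mol at B3LYP-D3(BJ)/def2-SVP and so changes by 0.2 kcal/mol. For this class the count runs over 30 pairs, which draw on 33 reactions: one reaction energy shifts by 0.5 kcal/mol and a pair's difference by 0.5 kcal/mol (median sizes); in eight pairs out of ten the difference changes by 0.8 kcal/mol at most; a lower member can be named at B3LYP/def2-SVP in 22 pairs: at B3LYP-D3(BJ)/def2-SVP the same member is lower in 22, the other in none, and the call is too close in none; this pair was itself counted for the class. In the case of one more pair from this class, take the difference as it stands at B3LYP/def2-SVP and use that value at B3LYP-D3(BJ)/def2-SVP: eight pairs out of ten stay within 0.8 kcal/mol; of the 22 ranked pairs the ranking survives in 22; here the difference is no steadier than a single reaction energy, whose median shift is 0.5 kcal/mol against 0.5 kcal/mol; what is measured is the change of level, not the error of either level. This pair: a change of 0.2 kcal/mol in the difference, within the 0.8 kcal/mol that covers eight pairs in ten; at B3LYP/def2-SVP as at B3LYP-D3(BJ)/def2-SVP, the lower reaction energy belongs to the propyl member.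

How often such an estimate holds was counted on some computed cases of the class; for further cases it may hold less often.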